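In `C[C:1]1=[C:2](C(F)F)[N:6](C)[C:8](=[O:7])[C:3]1=O` the five-membered ring carries a methyl group on C1, a difluoromethyl group on C2 and a methyl group on N6. C8 and C3 are neighbouring carbonyl carbons: C8 bears O7 and stands between N6 and C3, while C3 is also joined to C1. The reaction as drawn is `C[C:1]1=[C:2](C(F)F)[N:6](C)[C:8](=[O:7])[C:3]1=O>>C[C:1](/[C:2](C(F)F)=[N:6]/C)=[C:3]=O.[C-:8]#[O+:7]`. As drawn, from left to right, this step is a loss of carbon monoxide from a pyrrole-2,3-dione to an imidoylketene.

The two sides can be compared atom by atom. N6-C8 and C8-C3 break, which removes C8 from the ring, and C8 leaves with O7 as carbon monoxide. The ring is gone on the right-hand side. N6-C2 rises to a double bond, C1-C2 drops to a single bond, C3-C1 rises to a double bond and C8-O7 rises to a triple bond. C3 keeps its oxygen and becomes the central carbon of the ketene unit, and each of the three substituents stays on the atom that bore it in the ring.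

The saddle point and the minima on both sides were optimised at B3LYP-D3(BJ)/def2-SVP. The two further levels, B3LYP-D3(BJ)/6-31G(d) and B3LYP-D3(BJ)/def2-TZVP, are single points on those geometries. Two questions are open here. How high is the barrier to this loss of carbon monoxide at each level, and how far does the number differ from one level to another? Throughout this discussion, energies are given in electronic energy at B3LYP-D3(BJ)/def2-SVP in the gas phase, unless something else is named, and a barrier is counted from the reactant at its lowest located minimum. The geometry's own level gives a barrier of 51.0 kcal/mol in electronic energy above the reactant at its lowest located minimum at B3LYP-D3(BJ)/def2-SVP in the gas phase. The first single point gives a barrier of 48.1 kcal/mol in electronic energy above the reactant at its lowest located minimum at B3LYP-D3(BJ)/6-31G(d)//B3LYP-D3(BJ)/def2-SVP in the gas phase. The second single point gives a barrier of 45.9 kcal/mol in electronic energy above the reactant at its lowest located minimum at B3LYP-D3(BJ)/def2-TZVP//B3LYP-D3(BJ)/def2-SVP in the gas phase.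

What of the energy separating the two sides of the step? For the reactant and the two products, the geometry's own level gives a 41.4 kcal/mol reaction energy in electronic energy between the separate, relaxed molecules of the two sides at B3LYP-D3(BJ)/def2-SVP in the gas phase. The first single point gives a 38.7 kcal/mol reaction energy in electronic energy between the separate, relaxed molecules of the two sides at B3LYP-D3(BJ)/6-31G(d)//B3LYP-D3(BJ)/def2-SVP in the gas phase. The second single point gives a 32.4 kcal/mol reaction energy in electronic energy between the separate, relaxed molecules of the two sides at B3LYP-D3(BJ)/def2-TZVP//B3LYP-D3(BJ)/def2-SVP in the gas phase.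

The barriers can now be set against the geometry's own level, one level at a time. In electronic energy in the gas phase, the change from B3LYP-D3(BJ)/def2-SVP to B3LYP-D3(BJ)/6-31G(d)//B3LYP-D3(BJ)/def2-SVP lowers the barrier, counted from the reactant at its lowest located minimum, by 2.9 kcal/mol. For the second single point, in electronic energy in the gas phase, the change from B3LYP-D3(BJ)/def2-SVP to B3LYP-D3(BJ)/def2-TZVP//B3LYP-D3(BJ)/def2-SVP lowers the barrier, counted from the reactant at its lowest located minimum, by 5.2 kcal/mol.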